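Question: across the step `Fc1ccc([N:5]=[C:4]=[N:2]c2ccc(F)cc2)cc1.[O:9]=[CH:10][OH:8]>>Fc1ccc([NH:5]/[C:4](=[N:2]/c2ccc(F)cc2)[O:9][CH:10]=[O:8])cc1`, which bonds are new on the product side and which are gone, between which named atoms?

Answer: the left side holds two molecules. In `Fc1ccc([N:5]=[C:4]=[N:2]c2ccc(F)cc2)cc1`, a carbodiimide, carbon C4 stands between nitrogens N2 and N5 with a double bond to each, and each nitrogen bears a para-fluorophenyl group. In `[O:9]=[CH:10][OH:8]`, formic acid, carbon C10 bears one hydrogen, a double bond to O9 and a single bond to O8, and O8 bears H8. No atom on either side carries a formal charge. The right side holds a single molecule, `O=CO/C(=N\c1ccc(F)cc1)Nc1ccc(F)cc1`.

As drawn, from left to right, this step is an addition of a carboxylic acid to a carbodiimide over a ring of six, giving the O-acylisourea.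

Two bonds are new on the product side. C4-O9 forms between the central carbon of the carbodiimide and the oxygen that was doubly bonded in the acid. N5-H8 forms between a nitrogen of the carbodiimide and the hydrogen of the acid's hydroxyl group. One bond is gone: O8-H8 breaks. N5-C4 drops to a single bond. O9-C10 drops to a single bond, which leaves O9 as the link between C4 and C10. C10-O8 rises to a double bond, and O8, which held H8 on the left, is now the carbonyl oxygen of a formyl group on O9. The two nitrogens are alike in the carbodiimide and differ on the product side: N5 bears the former H8, and N2 bears no hydrogen.

Energies, geometries and harmonic frequencies alike come from B3LYP-D3(BJ)/def2-SVP, gas phase; the two reaction energies told here are taken between the separate, relaxed molecules of the two sides, as the product side's energy less the reactant side's; the class is one in which two molecules become one. A correction of +2.8 kcal/mol leads from this step's reaction energy of -18.2 kcal/mol in electronic energy to -15.4 kcal/mol with zero-point energy. The correction is a change in zero-point energy, the energy that every vibration keeps even at absolute zero: one molecule made from two has more vibrations than the two had together. For the 30,156 computed steps of whatever class in which two molecules become one, the largest with 28 non-hydrogen atoms, the correction has a median of +4.5 kcal/mol, and four in five lie between +3.4 kcal/mol and +5.6 kcal/mol; for a similar step of a class not counted here the rule by the count of molecules says: add 4.5 kcal/mol to its electronic reaction energy; margin 1.1 kcal/mol. That count is mostly of cycloadditions, though, and a whole class of any kind can lie outside its margin. Taken by itself, this class has 71 counted steps with a median correction of +2.7 kcal/mol, and +2.5 kcal/mol to +3.0 kcal/mol holds four in five; this step lies inside that range. The class's own rule puts the reaction energy with zero-point energy of a further step of the class at its electronic reaction energy plus 2.7 kcal/mol, margin 0.3 kcal/mol (how far that range reaches from its median: at least four in five of the counted steps stay within that margin); neither margin says how accurate a reaction energy is at this level: each measures the spread of the correction. On this step the rule by the count of molecules gives -13.7 kcal/mol against -15.4 kcal/mol computed: 1.7 kcal/mol apart, outside the count's margin of 1.1 kcal/mol. With the class known, -18.2 kcal/mol plus 2.7 kcal/mol comes to -15.5 kcal/mol, which leaves 0.1 kcal/mol to the computed -15.4 kcal/mol, inside the class's margin of 0.3 kcal/mol; on this step the class's rule is the closer of the two.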